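`Clc1cccc(/[C:9]([CH:8]=[CH2:4])=[CH:6]/[CH:7]=[CH:5]\[CH3:1])c1`

Student: If the 3-chlorophenyl group on this chain is swapped for an ethoxycarbonyl group, what happens to the hydrogen shift?

Tutor: That swap is the single change: one group on C9 is replaced, and everything else in the two molecules stays the same. Start with the 3-chlorophenyl member as a reaction, `Clc1cccc(/[C:9]([CH:8]=[CH2:4])=[CH:6]/[CH:7]=[CH:5]\[CH3:1])c1>>Clc1cccc([C:9](=[CH:8]/[CH3:4])/[CH:6]=[CH:7]\[CH:5]=[CH2:1])c1`, and set the ethoxycarbonyl member beside it, `CCOC(=O)/[C:9]([CH:8]=[CH2:4])=[CH:6]/[CH:7]=[CH:5]\[CH3:1]>>CCOC(=O)[C:9](=[CH:8]/[CH3:4])/[CH:6]=[CH:7]\[CH:5]=[CH2:1]`. Now read along the labelled chain. H1-C4 forms and H1-C1 breaks. Between those two ends, C1-C5, C7-C6 and C9-C8 rise to double bonds, while C5-C7, C6-C9 and C8-C4 drop to single bonds. The varied group therefore sits on an atom inside the reacting chain. C9 neither gains nor loses a bond to H1, yet two of the bonds that change meet there. C9 is also bonded to C8, and C8 is bonded to C4, the atom that receives H1.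

That leaves three questions. What does the swap do to the barrier? What does it do to the two bonds on H1 at the transition state? Where does each step end?

Take the barrier to begin with. What follows is electronic energy at ωB97M-V/def2-TZVP on geometries from B3LYP-D3(BJ)/def2-SVP in the gas phase wherever nothing else is named, with each barrier counted from the reactant at its lowest located minimum. From the ethoxycarbonyl member to the 3-chlorophenyl member the barrier in electronic energy above the reactant at its lowest located minimum at ωB97M-V/def2-TZVP//B3LYP-D3(BJ)/def2-SVP in the gas phase goes up by 2.0 kcal/mol, from 25.8 kcal/mol to 27.8 kcal/mol.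

Now for the transition states, where by bond order is meant the Wiberg bond order in the IAO basis, at B3LYP-D3(BJ)/def2-SVP. C4 is the end of the chain on the side of the group, so begin with H1-C4 and then turn to H1-C1. H1-C4 at the transition state of the 3-chlorophenyl member, 1.37 Å, and H1-C1, 1.37 Å, are about the same. At the transition state of the 3-chlorophenyl member, H1-C1 and H1-C4 are about equally far along. H1-C4 at the transition state of the ethoxycarbonyl member, 1.37 Å, and H1-C1, 1.37 Å, are about the same. At the transition state of the ethoxycarbonyl member, H1-C1 and H1-C4 are about equally far along. Setting the two side by side, the two members are about the same in the H1-C4 distance, the H1-C1 distance, the share of its change in bond order that H1-C4 has made and the share of its change in bond order that H1-C1 has made, all at the transition state. As for the position along the path, the transition state is central in both members.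

Next, look at where each step ends: the reaction energy in electronic energy between the separate, relaxed molecules of the two sides at ωB97M-V/def2-TZVP//B3LYP-D3(BJ)/def2-SVP in the gas phase for the ethoxycarbonyl member, -2.1 kcal/mol, is lower than that for the 3-chlorophenyl member, 0.9 kcal/mol.

The two barriers can also be read at the level of the geometries, where the barrier in electronic energy above the reactant at its lowest located minimum at B3LYP-D3(BJ)/def2-SVP in the gas phase for the ethoxycarbonyl member, 20.7 kcal/mol, is lower than that for the 3-chlorophenyl member, 21.8 kcal/mol.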